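Notes to self on this cycloaddition. Start with what is drawn. The diazo partner `CC(=O)[CH:1]=[N+:9]=[N-:4]` carries an acetyl group on C1, and C1 is joined to N9, which is joined to the terminal N4. The alkene partner `NC(=O)[CH:3]=[CH2:6]` has the primary amide group on C3, while C6 is a plain methylene end. In the product `CC(=O)[C@H:1]1[N:9]=[N:4][C@H:3](C(N)=O)[CH2:6]1` C1-C6 forms and N4-C3 forms. The reacting atoms make a ring of five atoms at the transition state. C6-C3 drops to a single bond, and C1-N9 drops to a single bond as well.

Before any energies, the structure-only reasoning. The forecaster reasoned that the acetyl group pulls density away from C1 and should make the dipole a weaker nucleophile. It reasoned that the amide group should help the alkene accept density, but that the orbital match of the two partners should stay mediocre. The forecaster expected a barrier above that of an unsubstituted diazoalkane with a plain alkene. For the reaction energy it reasoned that trading two pi bonds for two sigma bonds should release energy. The forecaster thought that the loss of conjugation at C1 and at C3 would trim that release.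

Convention for everything below: the level is ωB97M-V/def2-TZVP//B3LYP-D3(BJ)/def2-SVP in the gas phase and the energies are given in electronic energy, unless something else is named; a barrier is counted from the separated molecules. For the saddle point the calculation gives a barrier in electronic energy above the separated molecules at ωB97M-V/def2-TZVP//B3LYP-D3(BJ)/def2-SVP in the gas phase that comes to 14.5 kcal/mol. On the height of the climb, the blind forecast of 17.0 kcal/mol for the barrier in electronic energy above the separated molecules at ωB97M-V/def2-TZVP//B3LYP-D3(BJ)/def2-SVP in the gas phase was 2.5 kcal/mol too high. Product against reactants comes out as a -32.7 kcal/mol reaction energy in electronic energy between the separate, relaxed molecules of the two sides at ωB97M-V/def2-TZVP//B3LYP-D3(BJ)/def2-SVP in the gas phase. The blind forecast of -29.0 kcal/mol for the reaction energy in electronic energy between the separate, relaxed molecules of the two sides at ωB97M-V/def2-TZVP//B3LYP-D3(BJ)/def2-SVP in the gas phase was 3.7 kcal/mol too high.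

Next question: from where is the count taken? The two partners form a complex on the way in, and from that zero the same saddle point shows a barrier in electronic energy above the complex of the two partners at ωB97M-V/def2-TZVP//B3LYP-D3(BJ)/def2-SVP in the gas phase that comes to 20.4 kcal/mol.

Same geometries, other levels: the barrier in electronic energy above the separated molecules in the gas phase, always with the saddle point and the minima on both sides as optimised at B3LYP-D3(BJ)/def2-SVP, comes to 10.9 kcal/mol at B3LYP-D3(BJ)/def2-SVP, 16.7 kcal/mol at B3LYP/6-31G(d), 12.2 kcal/mol at M06-2X/6-31G(d), 11.5 kcal/mol at PBE0-D3(BJ)/def2-TZVP and 14.5 kcal/mol at ωB97M-V/def2-TZVP. Against the geometry's own level, in electronic energy in the gas phase, the change from B3LYP-D3(BJ)/def2-SVP to B3LYP/6-31G(d)//B3LYP-D3(BJ)/def2-SVP raises the barrier, counted from the separated molecules, by 5.8 kcal/mol. Also, in electronic energy in the gas phase, the change from B3LYP-D3(BJ)/def2-SVP to M06-2X/6-31G(d)//B3LYP-D3(BJ)/def2-SVP raises the barrier, counted from the separated molecules, by 1.3 kcal/mol. For the third one, in electronic energy in the gas phase, the change from B3LYP-D3(BJ)/def2-SVP to PBE0-D3(BJ)/def2-TZVP//B3LYP-D3(BJ)/def2-SVP moves the barrier, counted from the separated molecules, by 0.6 kcal/mol, which counts as about the same.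

Solvent models come at the end. With the polar medium, going from the gas phase to a conductor-like polarizable continuum model of acetonitrile at B3LYP-D3(BJ)/def2-SVP, in electronic energy, raises the barrier, counted from the separated molecules, by 2.0 kcal/mol. With the other model of it, going from the gas phase to the SMD (solvation model based on density) continuum model of acetonitrile at B3LYP-D3(BJ)/def2-SVP, in electronic energy, moves the barrier, counted from the separated molecules, by 0.8 kcal/mol, which counts as about the same.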